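`C[C:3]([CH:8]=[CH2:4])=[CH2:7].N#C[C:2]#[CH:5]>>C[C:3]1=[CH:8][CH2:4][CH:5]=[C:2](C#N)[CH2:7]1`

`CC(=O)O[C:3]([CH:8]=[CH2:4])=[CH2:7].N#C[C:2]#[CH:5]>>CC(=O)O[C:3]1=[CH:8][CH2:4][CH:5]=[C:2](C#N)[CH2:7]1`

The two reactions drawn here belong to one class: read from left to right, each is a Diels-Alder reaction with an alkyne as the dienophile.

The methyl member and the acetoxy member share one dienophile, `[CH:5]#[C:2]C#N`, an alkyne with a hydrogen on C5 and a cyano group on C2. They also share the carbon skeleton of the diene: a chain of four carbons running C7, C3, C8, C4, with methylene ends at C7 and C4 and double bonds C3-C7 and C4-C8. In each member the two ends of the diene meet the two alkyne carbons, and two new bonds form: C4-C5 and C7-C2. No atom loses a neighbour. C3-C7 and C4-C8 each drop to a single bond, C8-C3 rises to a double bond, and C5-C2 drops to a double bond. The one group that differs sits on C3: a methyl group in the methyl member, and in the acetoxy member an acetoxy group bound through its single-bonded oxygen. C3 is an inner carbon of the diene: it forms no new bond, and it is directly bonded to C7, which forms one. Each product is a ring of six carbons, C3, C8, C4, C5, C2, C7, with double bonds C8-C3 and C5-C2. The ring carries the cyano group on C2 and the varied group on C3.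

No lower barrier is named where the two lie within 1.0 kcal/mol; the kind of energy and the medium stay the same throughout: electronic energy, in the gas phase; the energies at both levels rest on the geometries optimised at B3LYP-D3(BJ)/def2-SVP; a barrier means, for both members, the height above the separated molecules.

For the methyl member the barrier at B3LYP-D3(BJ)/def2-SVP is 13.8 kcal/mol, for the acetoxy member it is 13.7 kcal/mol, a gap of 0.1 kcal/mol: too close to call.

The barriers at ωB97M-V/def2-TZVP are 20.0 kcal/mol for the methyl member and 18.6 kcal/mol for the acetoxy member: the acetoxy member has the lower barrier, by 1.4 kcal/mol.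

From B3LYP-D3(BJ)/def2-SVP to ωB97M-V/def2-TZVP the methyl member's barrier moves by +6.2 kcal/mol and the acetoxy member's by +4.9 kcal/mol: the gap (the acetoxy member's barrier less the methyl member's) goes from -0.1 kcal/mol to -1.4 kcal/mol and so moves by 1.3 kcal/mol.

Among 215 counted pairs that 239 reactions of the class form, the median size of a barrier's move is 5.9 kcal/mol, that of a gap's move 0.5 kcal/mol; 1.0 kcal/mol or less is the move of eight gaps in ten; the order that is called at B3LYP-D3(BJ)/def2-SVP, in 138 pairs, stands at ωB97M-V/def2-TZVP in 113, is turned round in 1 and is too close to call in 24; this pair is among those counted.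

Where a further pair of the class comes in, the gap at ωB97M-V/def2-TZVP is usually found within 1.0 kcal/mol of the gap at B3LYP-D3(BJ)/def2-SVP; the barriers themselves move at least twice as far: 5.9 kcal/mol in the median against 0.5 kcal/mol; the 1.0 kcal/mol comes from the spread of the gaps' moves and says nothing of the error of either level.

Worked on this pair: a move of 1.3 kcal/mol, beyond the allowance of 1.0 kcal/mol; too close to call at B3LYP-D3(BJ)/def2-SVP, the pair's order is called at ωB97M-V/def2-TZVP: the acetoxy member has the lower barrier.

How often such an estimate holds was counted on some computed cases of the class; for further cases it may hold less often.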